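Notes to self on one step, for rereading later. The reaction as drawn: `C(C#CCC#CC[C:3]#[CH:2])O/N=C1\CN2CC[C@H]1C2.c1c(ccc(OC)c1)[N:9]=[N+:4]=[N-:1]>>C(#CC[c:3]1[n:1][n:4][n:9](-c2ccc(cc2)OC)[cH:2]1)CC#CCO/N=C1\CN2CC[C@H]1C2`

Groups on the reacting atoms come before anything else. C2 is the terminal alkyne carbon and carries only its hydrogen. C3 is its alkyne partner and carries a methylene group. Behind that methylene the substrate runs on through two further triple bonds to an oxime ether on a bicyclic amine. None of that remote part bears a label in this step. In the anisyl azide, N9 is the azide nitrogen bonded to the benzene ring, and the methoxy group stands para to it on that ring. N4 is the central azide nitrogen, drawn with a positive formal charge, and N1 is the terminal one, drawn with a negative formal charge.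

Now the bonds. Two bonds form: C2-N9 and C3-N1. Nothing breaks outright, and C2-C3, N9-N4 and N4-N1 all remain in the product. The triazole in the product is a five-membered ring.

In kind, the step is a cycloaddition of an azide to a terminal alkyne that gives the 1,4-triazole.

Open questions for the saddle point. C2 has a hydrogen and C3 has a carbon chain: do the two new bonds differ there? Which of them has come further? What remains of C2-C3, N9-N4 and N4-N1 in that picture? Which partner gives electrons?

Lengths come next. For the two new bonds, C2-N9 in the transition structure, 2.15 Å, and C3-N1, 2.12 Å, are about the same. The product has C2-N9 measuring 1.35 Å at the end of the path and C3-N1 at 1.36 Å at the product end of the path.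

A note on terms: GFN2-xTB gave the Wiberg bond orders and the charges. The saddle point has a C2-N9 bond order of 0.24 in the transition state and a C3-N1 bond order of 0.27. For the three bonds present in the reactants, the calculation returns a C2-C3 bond order of 2.58, an N9-N4 bond order of 1.44 and an N4-N1 bond order of 2.07.

On the question of electrons, the substrate has given up electron density at the transition state, and the anisyl azide has taken up electron density at the saddle point.

How high is the step, and how do the two sides compare? For the energies, the scale is gas-phase electronic energy, from the isolated molecules. The geometries and energies rest on OrbMol v2, a neural network potential. The potential was trained to match ωB97M-V with def2-TZVPD. A small network taught on related steps at the potential's target DFT level corrected geometries and energies alike. The step has a 20.0 kcal/mol barrier. For the whole step the calculation shows a -74.4 kcal/mol reaction energy between the separated, relaxed molecules of both sides. A single initial conformer stands behind the barrier.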